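Could you take me through `C[C:1]1=[CH:8][CH2:2][C@H:5]1C>>C/[C:1]([CH:8]=[CH2:2])=[CH:5]/C`: which bonds change between the labelled atoms, and how high is the barrier?

Gladly, and we start with what sits on the reacting atoms of `C[C:1]1=[CH:8][CH2:2][C@H:5]1C`. C1 carries a methyl group and no hydrogen. C8, joined to C1 by the double bond, carries one hydrogen. C2 is a methylene carbon with two hydrogens. C5 carries a methyl group and one hydrogen, and it is the one stereocentre of the molecule. The ring has four carbon atoms.

As drawn, from left to right, this step is an electrocyclic ring opening of a cyclobutene.

Read the labels round the ring in order: C1, C8, C2, C5, and back to C1. C1 and C8 share the only double bond of the reactant, and the other three ring bonds are single. C2 and C5 are the two saturated ring atoms, and the bond between them is the one that goes: C2-C5 breaks, and the ring is open. The other three ring bonds stay in place with new orders. C8-C1 drops to a single bond. C2-C8 rises to a double bond. C1-C5 rises to a double bond.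

The product, `C/[C:1]([CH:8]=[CH2:2])=[CH:5]/C`, is an open-chain diene. C2 is now the methylene end of a vinyl group on C1, C5 now bears its hydrogen and its methyl group at a double bond, and C1 stands between the two double bonds with its methyl group. The stereocentre has given way to a double bond of drawn geometry, with the two methyl groups trans across C1-C5. Reactant and product are isomers: each reacting atom keeps the hydrogens and the methyl group it began with.

Counted from the reactant at its lowest located minimum; in this class one molecule passes through the saddle point; all at B3LYP-D3(BJ)/def2-SVP in the gas phase, the geometries and harmonic frequencies too. Vibrations keep half a quantum each even at absolute zero: the zero-point energy; its change on the way to the saddle point goes into the barrier. In electronic energy 40.7 kcal/mol, with zero-point energy 38.8 kcal/mol: this reaction's correction comes to -1.9 kcal/mol. 208 reactions counted for the class: a median correction of -1.8 kcal/mol, four in five between -2.1 kcal/mol and -1.6 kcal/mol. Among these reactions a correction of -1.8 kcal/mol brought the electronic barrier to the one with zero-point energy, within a margin of 0.3 kcal/mol, in at least four cases in five. 40.7 kcal/mol less 1.8 kcal/mol leaves 38.9 kcal/mol; computed: 38.8 kcal/mol; the gap, 0.1 kcal/mol, lies inside the margin.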